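`C[C:9](=[O:6])[CH-:2][N+:8]#[C:5]C1OCCO1>>C[c:9]1[o:6][c:5](C2OCCO2)[n:8][cH:2]1`

`C[C:9](=[O:6])[CH-:2][N+:8]#[C:5]c1ccccc1Cl>>C[c:9]1[o:6][c:5](-c2ccccc2Cl)[n:8][cH:2]1`

Each of the two reactions drawn here, read from left to right, is a ring closure of a C-acyl nitrile ylide to an oxazole.

Only the group on C5 differs: a 1,3-dioxolan-2-yl ring in the 1,3-dioxolan-2-yl member, a 2-chlorophenyl ring in the 2-chlorophenyl member. The dioxolane ring is saturated, has five atoms, and is joined through the carbon between its two oxygens. The other is a benzene ring with chlorine on the carbon next to the point of attachment.

Everything else is shared. Each reactant is an open chain. An acetyl group, with C9 as its carbonyl carbon and O6 as its oxygen, is attached to C2, a carbon with one hydrogen and a formal negative charge. C2 is bonded to N8, which has a formal positive charge and a triple bond to C5.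

In both members C5-O6 forms, and no bond is drawn as breaking. As drawn, C5-N8 drops to a double bond, C9-O6 drops to a single bond, and C2-C9 rises to a double bond. C5 carries the changed group directly: it is an atom that gains a bond.

Each product is an oxazole, a ring of five atoms. Its methyl group stays on C9, its hydrogen on C2, and C5 lies between O6 and N8.

The barriers are given in electronic energy, all of them at B3LYP-D3(BJ)/def2-SVP; a gap is called only where it is larger than 1.0 kcal/mol; either member's barrier starts from the reactant at its lowest located minimum; each structure is the one optimised in the gas phase, with the solvent model added by a single-point calculation.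

In the gas phase the barrier is 2.4 kcal/mol for the 1,3-dioxolan-2-yl member and 1.2 kcal/mol for the 2-chlorophenyl member; the 2-chlorophenyl member's is the lower by 1.2 kcal/mol.

For the 1,3-dioxolan-2-yl member the barrier in a conductor-like polarizable continuum model of acetonitrile is 3.2 kcal/mol, for the 2-chlorophenyl member it is 2.7 kcal/mol; at 0.5 kcal/mol apart the two are too close to call.

With the change of medium the 1,3-dioxolan-2-yl member's barrier moves by +0.8 kcal/mol and the 2-chlorophenyl member's by +1.5 kcal/mol; with its sign, as the 2-chlorophenyl member's barrier less the 1,3-dioxolan-2-yl member's, the gap reads -1.2 kcal/mol and then -0.5 kcal/mol: a move of 0.7 kcal/mol.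

For the 39 pairs counted in this class, which 40 reactions make up, the median size of a barrier's move is 1.4 kcal/mol, that of a gap's move 0.5 kcal/mol; 1.1 kcal/mol or less is the move of eight gaps in ten; counted over the 22 pairs whose gap is called in the gas phase: the same order in the conductor-like model of acetonitrile in 14, the other order in none, too close to call in 8; this pair is one of those counted.

For a further pair of this class, take the gap in the gas phase as the estimate of the gap in the conductor-like model of acetonitrile, usually to within 1.1 kcal/mol; the barriers themselves move at least twice as far: 1.4 kcal/mol in the median against 0.5 kcal/mol; none of these numbers says how accurate the continuum model is.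

For this pair the gap's move is 0.7 kcal/mol: within the 1.1 kcal/mol that covers eight cases of ten; and the order that is called in the gas phase cannot be called in the conductor-like model of acetonitrile.

How often such an estimate holds was counted on some computed cases of the class; for further cases it may hold less often.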